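In the reactant `CS[C:7](=[S:1])[O:6][c:9]1ccc(-c2ccc(Cl)cc2)cc1`, C7 carries three partners: a methylthio group, S1 through a double bond and O6 through a single bond. S1 has no other partner, whereas O6 is also bonded to C9, a carbon of a benzene ring. The two ring positions flanking C9 each carry a hydrogen atom. The ring position para to C9 bears a second benzene ring, and a chlorine atom stands on that ring, para to the bond joining the two rings. The molecule is a dithiocarbonate with the aryl group on oxygen and the methyl group on sulfur. The reaction as drawn is `CS[C:7](=[S:1])[O:6][c:9]1ccc(-c2ccc(Cl)cc2)cc1>>CS[C:7]([S:1][c:9]1ccc(-c2ccc(Cl)cc2)cc1)=[O:6]`. The step drawn here, read from left to right, is a 1,3 shift of an aryl group from oxygen to sulfur in O-aryl thiono compounds.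

The product `CS[C:7](=[O:6])[S:1][c:9]1ccc(-c2ccc(Cl)cc2)cc1` is an isomer of the reactant: a dithiocarbonate in which both the aryl group and the methyl group stand on sulfur, each on its own sulfur atom. Its C7 is a carbonyl carbon, with O6 as the carbonyl oxygen, and O6 has no other partner. S1 now links C7 to C9. The new bond on the product side is C9-S1, and the bond that is gone is C9-O6. Within the central group, O6-C7 rises to a double bond and C7-S1 drops to a single bond. The methylthio group on C7 has S1 as its neighbour on the same carbon, giving that carbon two sulfur atoms and one oxygen atom as partners.

One set of geometries, optimised at B3LYP-D3(BJ)/def2-SVP, serves both levels; by reaction energy is meant the difference between the reactant and the product, each at its lowest located minimum; the energies are electronic, in the gas phase. This step's reaction energy is -13.5 kcal/mol at B3LYP-D3(BJ)/def2-SVP and -15.9 kcal/mol at B3LYP-D3(BJ)/def2-TZVP: a shift of -2.4 kcal/mol. Within the class, over 253 counted steps, the median shift is -2.4 kcal/mol and eight of ten fall between -2.9 kcal/mol and -2.2 kcal/mol; this step is among those counted and lies inside that span. On a further step of the class, the estimate of the reaction energy at B3LYP-D3(BJ)/def2-TZVP is the value at B3LYP-D3(BJ)/def2-SVP less 2.4 kcal/mol, with a margin of 0.5 kcal/mol (how far that span reaches from its median); the margin tells how well the one level can stand in for the other in this class, not how accurate either is. Worked on this step, -13.5 kcal/mol less 2.4 kcal/mol makes -15.9 kcal/mol: the value at B3LYP-D3(BJ)/def2-TZVP, to the tenth; the rule aside, 2.4 kcal/mol separates the value at B3LYP-D3(BJ)/def2-SVP from the value at B3LYP-D3(BJ)/def2-TZVP.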